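At the reactant end of the path, before any bond has started to change, the step is written in full as `CC(C)(C)[C:5]1=[C:7](Cl)[CH2:4][O:3][C:1](=O)[CH2:9]1>>CC(C)(C)[C:5]([C:7](Cl)=[CH2:4])=[CH2:9].O=[C:1]=[O:3]`. As drawn, from left to right, this step is a retro-hetero-Diels-Alder loss of carbon dioxide from a 3,6-dihydro-2-pyranone to a diene.

The reactant `CC(C)(C)[C:5]1=[C:7](Cl)[CH2:4][O:3][C:1](=O)[CH2:9]1` is a six-membered ring of five carbon atoms and one oxygen atom. C1 is the carbonyl carbon: it carries an exocyclic oxygen atom and is bonded to the ring oxygen O3. O3 is bonded to the methylene carbon C4, and C4 is joined to C7. C7 is doubly bonded to C5, and C5 is joined to another methylene carbon, C9. C9 is also bonded to C1. The ring therefore holds an ester linkage and one carbon-carbon double bond, with a methylene group on each side linking the two.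

The substituents stand on the alkene carbons. C5 bears a tert-butyl group, whose quaternary carbon is attached directly to the ring, and C7 bears a chlorine atom. Neither alkene carbon carries a hydrogen atom. C4 and C9 each carry two hydrogen atoms and no other group.

Two bonds break in this step: C9-C1 breaks and C4-O3 breaks. No bond forms between atoms that are apart in the reactant. Three of the other ring bonds gain order: C9-C5 rises to a double bond, C7-C4 rises to a double bond, and O3-C1 rises to a double bond. C5-C7 drops to a single bond. Each of the six ring bonds is therefore among those that change, while the bonds from the ring to the tert-butyl group and to the chlorine atom stay as drawn.

The ring opens into two molecules. C1 departs with its exocyclic oxygen atom and with O3 as carbon dioxide, `O=C=O`. The four carbon atoms C9, C5, C7 and C4 remain as an open chain, the diene `[CH2:4]=[C:7](Cl)[C:5](=[CH2:9])C(C)(C)C`. Its methylene ends are C9 and C4, its tert-butyl group stands on C5, and its chlorine atom stands on C7.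

Counted from the minimum at the reactant end of the path, the energies are electronic, at B3LYP-D3(BJ)/def2-SVP in the gas phase; how far a bond has come is measured by the share made of its change in Wiberg bond order from end to end of the path. 40.3 kcal/mol up to the saddle point, -1.4 kcal/mol from end to end of the path. At the saddle point C9-C1 measures 1.75 Å (bond order 0.63) and C4-O3 measures 2.20 Å (bond order 0.28). On the mean the two breaking bonds have come 53% of their way at the saddle point; the 409 steps of its class computed alike show a median of 53%, eight of ten between 50% and 56%: this step lies inside that span. These steps split at their median reaction energy, -0.4 kcal/mol: the half with the lower reaction energies has its saddle points at a median of 53%, the other half at 54%: within a point of each other: in this class the two halves do not part; this step is of the half with the lower reaction energies. Three classes, computed alike and ordered by their median reaction energies, each with that median and, behind it, the median of how far the bonds have come at its saddle points: 222 steps of the kind a diimide reduction of an alkene: -71.4 kcal/mol, 21%; 45 steps of the kind a 1,3-dipolar cycloaddition of an azimine to an alkene: -26.9 kcal/mol, 39%; this step's own class, 409 steps: -0.4 kcal/mol, 53%. Of every 100 steps of this step's class 0 have the bond in C9-C1's place further along at the saddle point, 100 the one in C4-O3's place, and in 0 the two are level or no call can be made; in this step C4-O3 is the further along. In this step's class the bonds have come within 3 points of the class's median in eight of ten or more of the steps: so much to allow for on a next step of the class.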